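`C[Si](C)(C)[C:1]1=[C:2](Cl)[C:6](=[O:8])[C:3](=[O:9])[O:4]1`

On C1 of `C[Si](C)(C)[C:1]1=[C:2](Cl)[C:6](=[O:8])[C:3](=[O:9])[O:4]1` sits a trimethylsilyl group, and on C2, next to it, a chlorine atom. C6 carries the doubly bonded oxygen O8, and C3 carries the doubly bonded oxygen O9. With labels, the step as drawn is `C[Si](C)(C)[C:1]1=[C:2](Cl)[C:6](=[O:8])[C:3](=[O:9])[O:4]1>>C[Si](C)(C)[C:1]([C:2](Cl)=[C:6]=[O:8])=[O:4].[C-:3]#[O+:9]`.

The step drawn here, read from left to right, is a loss of carbon monoxide from a furan-2,3-dione to an alpha-oxoketene.

What does the reactant look like around its ring? It is a five-membered ring that runs C1, C2, C6, C3, O4 and back to C1. O4 is the one ring oxygen, joined to C1 and C3. C1 and C2 share the ring's carbon-carbon double bond. C6 and C3 are two carbonyl carbons side by side, and C3 also bears O4, so this end of the ring is a cyclic ester.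

Which bonds break? Two do: O4-C3 and C3-C6. These are the two bonds that tie C3 into the ring, so C3 departs with O9 alone and the ring opens. No bond forms between atoms that were apart in the reactant.

What becomes of the departing pair? It is `[C-:3]#[O+:9]`: C3-O9 rises to a triple bond, and the drawing gives C3 a formal negative charge and O9 a formal positive charge.

And what becomes of the open chain? It is `C[Si](C)(C)[C:1](=[O:4])[C:2](Cl)=[C:6]=[O:8]`. O4-C1 rises to a double bond, which makes O4 a carbonyl oxygen on C1, beside the trimethylsilyl group. C2-C1 drops to a single bond. C6-C2 rises to a double bond, so C2, still bearing its chlorine, is bonded doubly to C6, and C6 bears O8 as the end of the new ketene unit. One molecule has become two.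

Both barriers count from the reactant at its lowest located minimum, at B3LYP-D3(BJ)/def2-SVP, with geometries and harmonic frequencies of that level, as an ideal gas at 298.15 K and 1 atm; in this class one molecule passes through the saddle point. The Gibbs free energy of activation is the electronic barrier plus the changes in zero-point energy and thermal enthalpy, plus the entropy term, which is minus the temperature times the change in entropy. A correction of -4.1 kcal/mol leads from 33.1 kcal/mol in electronic energy to 29.0 kcal/mol in free energy. The entropy term alone comes to -1.9 kcal/mol: a single molecule keeps its translation and nearly all its rotation on the way to the saddle point. In the 313 reactions counted for this class the median correction is -4.0 kcal/mol, four in five from -4.5 kcal/mol to -3.2 kcal/mol; here it lies inside that range. Taking 4.0 kcal/mol off the electronic barrier of each of these reactions gave the one in free energy to within 0.8 kcal/mol in at least four cases in five: the margin to keep. Here: 29.1 kcal/mol with the median correction, 29.0 kcal/mol by the calculation: 0.1 kcal/mol apart, inside the margin.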